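`O=C1CC[N+:1](=[CH2:6])[N-:3]1.CC(=O)N[C:9](C)=[CH2:5]`

Two bonds have to be made in this step, C6-C5 and N3-C9, and the reaction as drawn is `O=C1CC[N+:1](=[CH2:6])[N-:3]1.CC(=O)N[C:9](C)=[CH2:5]>>CC(=O)N[C@:9]1(C)[N:3]2C(=O)CC[N:1]2[CH2:6][CH2:5]1`. As drawn, from left to right, this step is a 1,3-dipolar cycloaddition of an azomethine imine to an alkene. In the same step C6-N1 drops to a single bond. C5-C9 drops to a single bond as well. Nothing comes apart on the drawing: the two double bonds just named remain as single bonds, and every atom keeps its old neighbours.

Take the partners one at a time. One is `O=C1CC[N+:1](=[CH2:6])[N-:3]1`, a five-membered ring with a carbonyl group. N1 carries the formal positive charge and is double-bonded to the methylene carbon C6. N3 carries the formal negative charge and is bonded to N1 and to the carbonyl carbon. The other partner is `CC(=O)N[C:9](C)=[CH2:5]`, an alkene with a methylene end, C5. Its other alkene carbon, C9, bears a methyl group and the nitrogen of an acetyl amide.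

Reading the drawing, C6 joins C5 and N3 joins C9. A new ring closes through N1, C6, C5, C9 and N3. The product is `CC(=O)N[C@@:9]1(C)[CH2:5][CH2:6][N:1]2CCC(=O)[N:3]21`, with two five-membered rings that share their two ring nitrogens. C9 keeps its methyl group and its amide nitrogen and takes on N3 as a new neighbour.

Three things are left open by the drawing. To put numbers on them, unless something else is named, barriers are counted from the complex of the two partners and given in electronic energy, in the gas phase, at B3LYP-D3(BJ)/def2-SVP. By bond order is meant the Wiberg bond order in the IAO basis, by charge the IAO charge.

How high is the top of the climb? The calculation gives an 11.6 kcal/mol barrier above the complex of the two partners, in electronic energy at B3LYP-D3(BJ)/def2-SVP in the gas phase. Beside it stands a 15.8 kcal/mol barrier above the complex of the two partners, in electronic energy at ωB97M-V/def2-TZVP//B3LYP-D3(BJ)/def2-SVP in the gas phase.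

Where does the transition state lie? The transition state lies at 35% of the stretch of the path in which the bonds change. Judged by how far the bond changes have come at the transition state, 31% on average (under 40% early, over 60% late), the transition state is early; the per cent of the stretch says where it lies on the way, which is another measure. The transition state has the exo shape, with the methyl group on C9 as the reference group. As for the overall course, the path runs in one stage.

The two bonds to watch from here on are C6-C5 and N3-C9. With those atoms in view, once 51% of the stretch of the path in which the bonds change lies behind, the electronic energy at B3LYP-D3(BJ)/def2-SVP in the gas phase has come to 6.7 kcal/mol above the complex of the two partners; C6-C5 measures 1.80 Å (bond order 0.75), N3-C9 measures 2.37 Å (0.28).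

Do the two new bonds change together or one after the other? Along the path N3-C9 lags behind C6-C5. In numbers, C6-C5 is half changed at 37% of the stretch of the path in which the bonds change, and N3-C9 is half changed at 70% of that stretch.

N3 and C9 are the atoms to look at next. For them, once 98% of the stretch of the path in which the bonds change lies behind, the electronic energy at B3LYP-D3(BJ)/def2-SVP in the gas phase has come to 16.6 kcal/mol below the complex of the two partners; C6-C5 measures 1.55 Å (bond order 0.98), N3-C9 measures 1.63 Å (0.82). The path goes on beyond the point at 98% of that stretch: the energy there is still 8.5 kcal/mol above the minimum at the product end of the path. The step as a whole has a reaction energy that comes to -25.1 kcal/mol between the minima at the two ends of the path, in electronic energy at B3LYP-D3(BJ)/def2-SVP in the gas phase.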